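`NS(=O)(c1cc(Cl)c(NC(=O)C[S:6][c:5]2[n:3](-[c:4]3[cH:10]ccc4ccc[n:7][c:1]34)[c:2](C(F)(F)[F:9])nn2)cc1)=O`

The bond N3-C4 is the part that moves; it joins a triazole ring to a quinoline ring system in this molecule: `NS(=O)(c1cc(Cl)c(NC(=O)C[S:6][c:5]2[n:3](-[c:4]3[cH:10]ccc4ccc[n:7][c:1]34)[c:2](C(F)(F)[F:9])nn2)cc1)=O`. Start and end carry one drawing, with every bond kept, and the two forms differ by the turning of the rings about N3-C4. The neural network potential OrbMol v2 provided structures and energies. From S6 a chain runs through a methylene and an amide to a benzene ring, which holds a chlorine beside the amide nitrogen and a sulfonamide group further round. What happens here is a rotation about the bond that joins two aromatic rings, by way of the flat form. Around N3-C4, C5 bears a sulfur substituent, C2 bears a trifluoromethyl group, C1 belongs to a fused ring and C10 bears a hydrogen. The quinoline nitrogen N7 is bonded to C1, and the fluorine F9 belongs to the group on C2. In the flat form C5 lines up with C10, and C2 with C1. The drawing leaves several questions open. How far do the two rings turn on the way through? Which atoms meet at each side of the passage? Does the bond N3-C4 stretch, and do the angles at N3 open? Does the chain on the triazole stay still while the rings pass? What does the passage cost, and does the end lie above or below the start? The angle between the two ring planes is about 80° at the start, 6° in the transition structure and about 70° at the end. At the saddle point the torsion C5-N3-C4-C1 comes to -178°. Where C5 passes C10, S6···H10 closes to 2.15 Å at the transition state. Where C2 passes C1, the nearest approach is F9···N7 at 2.56 Å. The angle C2-N3-C4 goes from 129° through 135° in the transition state to 131°. N3-C4 is 1.45 Å in the transition structure, against 1.43 Å at the start and 1.43 Å at the end. The potential aims to copy ωB97M-V with def2-TZVPD. S6-C5 turns as well on the way. Energies are gas-phase electronic energy, counted from the first minimum. The passage from the first minimum demands a climb of 29.0 kcal/mol to the saddle point. The path was followed from a single starting conformer. The end lies 4.1 kcal/mol above the start. The same path carries a return barrier of 24.9 kcal/mol. A second flat form, C5 beside C1, was left out.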